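Two bonds have to be made in `O=[C:7]=[CH:2]Cl.O=[C:9]=[CH:1]C(F)(F)F>>O=[C:7]1[C@@H:2](Cl)[C:9](=O)[C@H:1]1C(F)(F)F`: C2-C9 and C7-C1. No bond is lost outright: C2-C7 drops to a single bond and C1-C9 drops to a single bond. Each reactant is a ketene, a chain of oxygen, central carbon and terminal carbon joined by two consecutive double bonds. In the left-hand partner the central carbon is C7 and the terminal carbon is C2, which carries one hydrogen and a chlorine atom. In the right-hand partner the central carbon is C9 and the terminal carbon is C1, which carries one hydrogen and a trifluoromethyl group. The pairing is crossed: the terminal carbon of each partner joins the central carbon of the other, C2 going to C9 and C1 going to C7. Each partner keeps its own carbon-carbon link, C7 to C2 and C9 to C1, so a four-membered ring closes, with the atoms in the sequence C7, C2, C9, C1. The product is a cyclobutanedione in which the carbonyl carbons C7 and C9 alternate with the substituted carbons C2 and C1. The oxygen atoms stay on C7 and C9 as carbonyl groups, so each of these carbons passes from two neighbours to three. C2 and C1 pass from three neighbours to four, and each keeps its hydrogen and its substituent. As drawn, C2 and C1 are stereocentres in the product, with chlorine on the one and the trifluoromethyl group on the other. Every atom of both partners ends up in the product, and nothing is expelled. What the drawn structures leave open is the height of the barrier.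

No structure was relaxed in a solvent: each number there rests on single points at the gas-phase geometries and is set against the gas phase; energies are electronic, at B3LYP-D3(BJ)/def2-SVP, the barrier counted from the complex of the two partners; 0.5 kcal/mol or less counts as about the same. The calculation finds a barrier of 18.0 kcal/mol in the gas phase for this step. Acetonitrile lowers the barrier by 6.0 kcal/mol in the conductor-like model and lowers it by 6.5 kcal/mol in SMD. Toluene lowers the barrier by 3.1 kcal/mol in the conductor-like model and lowers it by 3.1 kcal/mol in SMD. Acetonitrile leaves the barrier 2.9 kcal/mol below where toluene leaves it, both in the conductor-like model. The charges are IAO charges. The labelled atoms are C1, C2, C7 and C9 as drawn: C2-C9 and C7-C1 form at them, C2-C7 drops to a single bond and C1-C9 drops to a single bond. Signs aside, the labelled atoms bear 0.17 e less charge at the transition state than at the reactant end of the path. Of every 100 steps computed alike whose labelled atoms bear over 0.10 e less charge, signs aside, at the transition state, acetonitrile in the conductor-like model lowers the barrier in 31, leaves it about the same in 37 and raises it in 32: this step is one of the 31 with the lower barrier; in SMD acetonitrile lowers this step's barrier.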